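The alkene `C[C:7](C)=[CH:4]Oc1ccccc1` carries two methyl groups on C7 and a phenoxy group on C4. The alkene `C[C:7](C)=[CH:4]C(F)(F)F` carries two methyl groups on C7 as well, and a trifluoromethyl group on C4. Each meets `[CH:6]#[N+:3][CH2-:1]`, with a methylene end at C1 and, at C6, a carbon with one hydrogen that is triple-bonded to N3.

The phenoxy case as drawn is `[CH:6]#[N+:3][CH2-:1].C[C:7](C)=[CH:4]Oc1ccccc1>>C[C:7]1(C)[CH:6]=[N:3][CH2:1][C@H:4]1Oc1ccccc1`. C6-C7 forms, C1-C4 forms, C7-C4 drops to a single bond, and N3-C6 drops from a triple to a double bond. The trifluoromethyl case is drawn with the same atoms and the same new bonds. The varied group stands on C4, an atom that gains a bond.

What should this swap on C4 do? The forecaster reasoned that the partner with C1 and C6 would act as a nucleophilic dipole and donate into the empty orbital of the alkene. The forecaster argued that the trifluoromethyl group would draw electron density out of the double bond and lower its empty orbital. The forecaster reasoned that the phenoxy oxygen would feed its lone pair into the double bond and push electron density onto C4 where C1 must attack, but it probably mistook the carbon, since in an enol ether that density goes mainly to the far carbon, here C7. The forecaster expected the trifluoromethyl member to have the lower barrier, and it guessed the width of the gap.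

The level is ωB97M-V/def2-TZVP//B3LYP-D3(BJ)/def2-SVP in the gas phase, the energies are given in electronic energy and a barrier is counted from the separated molecules, unless something else is named. On the order of the two members, the blind forecast that the trifluoromethyl member would have the lower barrier holds: the barrier in electronic energy above the separated molecules at ωB97M-V/def2-TZVP//B3LYP-D3(BJ)/def2-SVP in the gas phase for the trifluoromethyl member, 5.8 kcal/mol, is lower than that for the phenoxy member, 12.2 kcal/mol. The blind forecast of 3.0 kcal/mol for the gap by which the trifluoromethyl member would lie below the other, both barriers taken in electronic energy above the separated molecules at ωB97M-V/def2-TZVP//B3LYP-D3(BJ)/def2-SVP in the gas phase, came out 3.4 kcal/mol too small. In the calculation, the barrier in electronic energy above the separated molecules at ωB97M-V/def2-TZVP//B3LYP-D3(BJ)/def2-SVP in the gas phase of the phenoxy member lies 6.4 kcal/mol above that of the trifluoromethyl member.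

What do the two transition states look like? The group stands on C4. The bond to ask about next is C1-C4. The phenoxy member shows a C1-C4 distance of 2.53 Å at the transition state of the phenoxy member, and the trifluoromethyl member shows a C1-C4 distance of 2.56 Å at the transition state of the trifluoromethyl member.

What of the other new bond, and of the progress of both? By bond order is meant the Wiberg bond order in the IAO basis, at B3LYP-D3(BJ)/def2-SVP. The two members are about the same in the C6-C7 distance and the mean share of their change in bond order that the two forming bonds have made, all at the transition state.

How do the two bonds compare inside each member? C6-C7 at the transition state of the phenoxy member, 2.33 Å, is shorter than C1-C4, 2.53 Å. As to progress, C6-C7 and C1-C4 are about equally far along at the transition state of the phenoxy member. Turning to the other member, C1-C4 at the transition state of the trifluoromethyl member, 2.56 Å, is longer than C6-C7, 2.34 Å.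

How evenly do the bonds change, and where on the path does the saddle point stand? The synchronicity at the transition state of the phenoxy member, 0.97, is larger than that at the transition state of the trifluoromethyl member, 0.89. For the position, the transition state is early in both members.

Where does the step end? The reaction energy in electronic energy between the separate, relaxed molecules of the two sides at ωB97M-V/def2-TZVP//B3LYP-D3(BJ)/def2-SVP in the gas phase for the phenoxy member, -73.9 kcal/mol, is higher than that for the trifluoromethyl member, -76.1 kcal/mol.

A final question concerns the level of the energies. The barrier in electronic energy above the separated molecules at B3LYP-D3(BJ)/def2-SVP in the gas phase for the trifluoromethyl member, 2.6 kcal/mol, is lower than that for the phenoxy member, 8.7 kcal/mol.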